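In `C[Si](C)(C)C[C:9]#[N+:8][N-:5][C:1](C1CC1)=[O:7]>>C[Si](C)(C)C[c:9]1[n:8][n:5][c:1](C2CC2)[o:7]1`, a cyclopropyl group sits on the carbonyl carbon C1, and a trimethylsilylmethyl group sits on C9, the carbon at the other end of the chain. That chain runs from O7 through C1, N5 and N8 to C9, with a formal positive charge on N8 and a formal negative charge on N5. The step drawn here, read from left to right, is a ring closure of an N-acyl nitrile imine to a 1,3,4-oxadiazole. The product as drawn holds a five-membered ring with two nitrogens and one oxygen. One new bond is drawn, C9-O7, and it closes that ring. In the same step, N5-C1 gains double-bond character, C9-N8 drops from a triple to a double bond and C1-O7 drops to a single bond. No atom enters or leaves, so there is one molecule on each side of the arrow.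

How high does the saddle point between these two structures stand? And how firmly does that figure belong to the step once the method or the surrounding medium is changed? The same saddle point can be quoted as several numbers, each correct on its own terms. Throughout this discussion, unless something else is named, barriers are counted from the reactant at its lowest located minimum and given in electronic energy, in the gas phase, at ωB97M-V/def2-TZVP//B3LYP-D3(BJ)/def2-SVP. On that footing, the calculation gives the step a barrier of 5.7 kcal/mol in electronic energy above the reactant at its lowest located minimum at ωB97M-V/def2-TZVP//B3LYP-D3(BJ)/def2-SVP in the gas phase.

What happens when the structures stay and the energy method changes? One set of structures, the saddle point and the minima on both sides as optimised at B3LYP-D3(BJ)/def2-SVP, gives a barrier in electronic energy above the reactant at its lowest located minimum in the gas phase of 7.6 kcal/mol at B3LYP-D3(BJ)/def2-SVP, 8.5 kcal/mol at M06-2X/6-311+G(d,p), 9.2 kcal/mol at M06-2X/def2-TZVP, 7.1 kcal/mol at PBE0-D3(BJ)/def2-TZVP and 5.7 kcal/mol at ωB97M-V/def2-TZVP. Each value also has a distance from the level that produced the geometries. With B3LYP-D3(BJ)/def2-SVP as the reference, M06-2X/6-311+G(d,p)//B3LYP-D3(BJ)/def2-SVP moves the barrier, counted from the reactant at its lowest located minimum, by no more than 0.9 kcal/mol, in electronic energy in the gas phase: the two values count as about the same. On the same footing, with B3LYP-D3(BJ)/def2-SVP as the reference, PBE0-D3(BJ)/def2-TZVP//B3LYP-D3(BJ)/def2-SVP moves the barrier, counted from the reactant at its lowest located minimum, by no more than 0.5 kcal/mol, in electronic energy in the gas phase: the two values count as about the same. In the third comparison, with B3LYP-D3(BJ)/def2-SVP as the reference, M06-2X/def2-TZVP//B3LYP-D3(BJ)/def2-SVP gives a barrier, counted from the reactant at its lowest located minimum, that is 1.6 kcal/mol higher, in electronic energy in the gas phase.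

What remains is the medium: what does a surrounding continuum do to the barrier? At B3LYP-D3(BJ)/def2-SVP, in electronic energy, a conductor-like polarizable continuum model of acetonitrile in place of the gas phase raises the barrier, counted from the reactant at its lowest located minimum, by 1.2 kcal/mol. Beside that result, at B3LYP-D3(BJ)/def2-SVP, in electronic energy, the SMD (solvation model based on density) continuum model of acetonitrile in place of the gas phase moves the barrier, counted from the reactant at its lowest located minimum, by 0.9 kcal/mol: the two values count as about the same. The remaining two continuum calculations complete the comparison: at B3LYP-D3(BJ)/def2-SVP, in electronic energy, a conductor-like polarizable continuum model of toluene in place of the gas phase moves the barrier, counted from the reactant at its lowest located minimum, by 0.6 kcal/mol: the two values count as about the same, and at B3LYP-D3(BJ)/def2-SVP, in electronic energy, the SMD (solvation model based on density) continuum model of toluene in place of the gas phase moves the barrier, counted from the reactant at its lowest located minimum, by 0.6 kcal/mol: the two values count as about the same.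

Where does the step lead? The optimised path has a -25.6 kcal/mol reaction energy in electronic energy between the minima at the two ends of the path at B3LYP-D3(BJ)/def2-SVP in the gas phase. The computed step has a -34.9 kcal/mol reaction energy in electronic energy between the minima at the two ends of the path at ωB97M-V/def2-TZVP//B3LYP-D3(BJ)/def2-SVP in the gas phase.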